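Question: which bonds change in the step `C[C:2](=O)[O:1]/[C:6](C)=[N:5]/c1ccc(Cl)cc1>>C[C:2](=O)[N:5](c1ccc(Cl)cc1)[C:6](C)=[O:1]`, and how is its barrier to be stated?

Two carbons flank O1 in the reactant. C2 carries a methyl group and a carbonyl oxygen, and with these it forms an acetyl group on O1. C6 carries a second methyl group, a single bond to O1 and a double bond to N5. N5 carries a para-chlorophenyl ring as its other substituent. C2, O1, C6 and N5 form an open chain, with C2 and N5 at its two ends.

As drawn, from left to right, this step is a Mumm rearrangement.

Answer: N5-C2 forms as a new bond and O1-C2 breaks. In the same step, C6-O1 rises to a double bond and C6-N5 drops to a single bond. In the product N5 is bonded to three carbons, C2, C6 and one of the ring, and it bears two acetyl groups, with O1 as the carbonyl oxygen on C6.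

Measured from the reactant at its lowest located minimum, the two barriers share one level, B3LYP-D3(BJ)/def2-SVP in the gas phase, which also gave geometries and harmonic frequencies; in this class one molecule passes through the saddle point. Zero-point energy is what a molecule's vibrations keep at absolute zero; a barrier takes in its change from starting point to saddle point. This step's barrier: 17.8 kcal/mol in electronic energy, 17.1 kcal/mol with zero-point energy; the correction is -0.7 kcal/mol. Among 155 steps of this class the correction runs from -1.1 kcal/mol to -0.6 kcal/mol in four cases of five, with -0.8 kcal/mol as its median; the step told here lies inside that range. An estimate for a further step of the class: its electronic barrier with 0.8 kcal/mol taken off, give or take 0.3 kcal/mol; at least four counted steps in five bear that out. Here: 17.8 kcal/mol less 0.8 kcal/mol leaves 17.0 kcal/mol, against 17.1 kcal/mol computed: 0.1 kcal/mol apart, inside the margin.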